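`Fc1ccc([N:4]=[N+:5]=[N-:3])cc1.CO[C:9]#[CH:7]>>CO[c:9]1[n:4](-c2ccc(F)cc2)[n:5][n:3][cH:7]1`

`Fc1ccc([N:4]=[N+:5]=[N-:3])cc1.C[C:9]#[CH:7]>>C[c:9]1[n:4](-c2ccc(F)cc2)[n:5][n:3][cH:7]1`

The two reactions shown share their class: either one, taken from left to right as drawn, is a 1,3-dipolar cycloaddition of an azide to an alkyne.

The methoxy member and the methyl member share their azide: on the left-hand side of each stands one fluorophenyl azide, with the aryl ring on N4, the nitrogen chain N4, N5, N3, a positive formal charge on N5 and a negative one on N3. Beside it stands a terminal alkyne, its triple bond joining C9 to C7, and C7 carries the hydrogen. The right-hand side of each is a single molecule, in which N4, N5, N3, C7 and C9 make up a five-membered ring. Two bonds are new there: N4-C9 and N3-C7. The triple bond between C9 and C7 is gone, and so are the cumulated double bonds of the azide chain and its two formal charges. No pair of atoms bonded on the left-hand side is separated on the right-hand side. One group differs between the members: the methoxy member has a methoxy group, joined through its oxygen, and the methyl member a methyl group, joined through its carbon. On the left-hand side this group stands on the alkyne carbon C9; on the right-hand side it stands on the same atom, now a ring carbon bonded to N4 and C7. In both members, then, the group sits directly on an atom whose bonds change.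

Only the level changes; the reaction energies stay electronic and in the gas phase; the structures of reactants and products were optimised once, at B3LYP-D3(BJ)/def2-SVP, and both levels use them; both reaction energies are defined alike: the difference between the separate, relaxed molecules of the two sides, with the left-hand side subtracted; lower means more negative or less positive, and a lower member is named only where the two differ by more than 1.0 kcal/mol.

For the reaction energy at B3LYP-D3(BJ)/def2-SVP the calculation returns -77.2 kcal/mol for the methoxy member and -69.7 kcal/mol for the methyl member; the methoxy member's reaction energy is the lower of the two, by 7.5 kcal/mol.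

The reaction energies at B3LYP-D3(BJ)/def2-TZVP are -69.5 kcal/mol (the methoxy member) and -62.7 kcal/mol (the methyl member), so that the methoxy member lies 6.8 kcal/mol lower.

On paper, the methyl member's reaction forwards and the methoxy member's backwards add up to an exchange, whose energy is the methyl member's reaction energy less the methoxy member's.

On going from B3LYP-D3(BJ)/def2-SVP to B3LYP-D3(BJ)/def2-TZVP the reaction energy of the methoxy member shifts by +7.7 kcal/mol, the one of the methyl member by +7.0 kcal/mol; the difference reads +7.5 kcal/mol at B3LYP-D3(BJ)/def2-SVP and +6.8 kcal/mol at B3LYP-D3(BJ)/def2-TZVP and so changes by 0.7 kcal/mol.

For 697 counted pairs from 504 reactions of the class, this change of level shifts a reaction energy by 8.3 kcal/mol and the difference within a pair by 0.5 kcal/mol, median sizes; in eight pairs out of ten the difference changes by at most 0.9 kcal/mol; for the 438 pairs that can be ranked at B3LYP-D3(BJ)/def2-SVP, the ranking at B3LYP-D3(BJ)/def2-TZVP is the same in 390, reversed in none and too close to call in 48; this pair was itself counted for the class.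

If a pair is a new one of this class, the difference at B3LYP-D3(BJ)/def2-SVP is kept as the estimate at B3LYP-D3(BJ)/def2-TZVP, with 0.9 kcal/mol either way covering eight cases out of ten; in 390 of the 438 ranked pairs the lower member stays the same; a difference changes by 0.5 kcal/mol in the median, a reaction energy on its own shifts by 8.3 kcal/mol: at least twice as much; what is measured is the change of level, not the error of either level.

This pair: a change of 0.7 kcal/mol in the difference, within the 0.9 kcal/mol that covers eight pairs in ten; the ranking is the same both times: the methoxy member lies lower at B3LYP-D3(BJ)/def2-SVP and at B3LYP-D3(BJ)/def2-TZVP.

How often such an estimate holds was counted on some computed cases of the class; for further cases it may hold less often.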